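A: Start from the reactant as drawn, `[H]/[N:5]=[C:9](/N)C[C:2](=O)[O:3]C`. C9 is doubly bonded to N5, which bears one hydrogen, and C9 also carries an amino group. A methylene group links C9 to C2, the carbon of the ester group. C2 has its double-bonded oxygen and the methoxy oxygen O3.

B: And the product?

A: `C[O:3][NH:5][C@@:9]1(N)C[C:2]1=O`. C2 and C9 are now joined, and with the methylene group between them a three-membered carbon ring has closed, so C2-C9 forms. The methoxy group has left the carbonyl carbon, so C2-O3 breaks. It ends up on nitrogen, so O3-N5 forms. C9-N5 drops to a single bond.

B: So the atoms C2, O3, N5 and C9 do all the work. How are they arranged at the saddle point?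

A: There the reacting atoms form a ring of four atoms. N5 keeps its hydrogen, C2 keeps its carbonyl oxygen, and C9 keeps the amino group.

B: Where does the geometry come from?

A: The saddle point and the minima on both sides were optimised at B3LYP-D3(BJ)/def2-SVP in the gas phase. The other levels are single points on those structures.

B: Then the open questions are these. How high is the barrier at the geometry's own level? What do the other levels give for it? What does the reaction energy come to at each level? Fix the convention before any energy is named.

A: The convention runs like this: unless something else is named, an energy here is an electronic energy at B3LYP-D3(BJ)/def2-SVP in the gas phase, and a barrier is counted from the minimum at the reactant end of the path.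

B: Now the barriers.

A: The calculation gives the following set: with the saddle point and the minima on both sides kept as optimised at B3LYP-D3(BJ)/def2-SVP, the barrier in electronic energy above the minimum at the reactant end of the path in the gas phase comes to 127.8 kcal/mol at B3LYP/def2-SVP, 134.4 kcal/mol at M06-2X/def2-TZVP, 131.6 kcal/mol at ωB97M-V/def2-TZVP and 126.8 kcal/mol at B3LYP-D3(BJ)/def2-SVP.

B: And the energy of the product minimum against the reactant minimum?

A: For the geometry's own level the calculation gives a reaction energy of 96.1 kcal/mol in electronic energy between the minima at the two ends of the path at B3LYP-D3(BJ)/def2-SVP in the gas phase. Leaving out the D3(BJ) term, it gives a reaction energy of 96.3 kcal/mol in electronic energy between the minima at the two ends of the path at B3LYP/def2-SVP//B3LYP-D3(BJ)/def2-SVP in the gas phase.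

B: And the two functionals with the other basis set?

A: One of them yields a reaction energy of 95.4 kcal/mol in electronic energy between the minima at the two ends of the path at M06-2X/def2-TZVP//B3LYP-D3(BJ)/def2-SVP in the gas phase. The other yields a reaction energy of 95.5 kcal/mol in electronic energy between the minima at the two ends of the path at ωB97M-V/def2-TZVP//B3LYP-D3(BJ)/def2-SVP in the gas phase.

B: Back to the barrier. How does each level move it against the geometry's own level, in the same order?

A: By the calculation, going from B3LYP-D3(BJ)/def2-SVP to B3LYP/def2-SVP//B3LYP-D3(BJ)/def2-SVP, in electronic energy in the gas phase, moves the barrier, counted from the minimum at the reactant end of the path, by 1.0 kcal/mol, which counts as about the same.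

B: Next functional.

A: Here going from B3LYP-D3(BJ)/def2-SVP to M06-2X/def2-TZVP//B3LYP-D3(BJ)/def2-SVP, in electronic energy in the gas phase, raises the barrier, counted from the minimum at the reactant end of the path, by 7.6 kcal/mol.

B: And the remaining one?

A: There, going from B3LYP-D3(BJ)/def2-SVP to ωB97M-V/def2-TZVP//B3LYP-D3(BJ)/def2-SVP, in electronic energy in the gas phase, raises the barrier, counted from the minimum at the reactant end of the path, by 4.8 kcal/mol.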